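How high is the barrier of the step `Fc1cc(F)cc(S[C:5]([O:9][CH2:3][CH:6]=[CH2:2])=[S:4])c1>>Fc1cc(F)cc(S[C:5](=[O:9])[S:4][CH2:2][CH:6]=[CH2:3])c1`, and how far does that figure depend on the calculation behind it?

S4-C2 has to be made and O9-C3 has to be broken. As drawn, from left to right, this step is a concerted [3,3] rearrangement of an O-allylic thiono compound to the S-allylic thiolo compound.

Start with the reactant, `[CH2:2]=[CH:6][CH2:3][O:9][C:5](=[S:4])Sc1cc(F)cc(F)c1`. Its centre is C5, a carbon with three neighbours: S4, joined to it by a double bond; O9, joined to it by a single bond; and a further sulfur, which carries a benzene ring. That six-membered ring holds two fluorine atoms, each meta to the sulfur. O9 bears the allyl chain. C3 is the methylene group attached to O9, C6 carries one hydrogen, and C2 is the methylene end, double-bonded to C6.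

The reacting atoms are S4, C5, O9, C3, C6 and C2, and at the saddle point they form a ring of six atoms, a chair.

The product is `[CH2:3]=[CH:6][CH2:2][S:4][C:5](=[O:9])Sc1cc(F)cc(F)c1`. C5-O9 rises to a double bond, so C5 now bears a carbonyl oxygen. S4-C5 drops to a single bond, and S4 now links C5 to C2 through the new S4-C2 bond. C3-C6 rises to a double bond, and C3 is now the methylene end of the chain. C6-C2 drops to a single bond, and C2 is now a methylene group on sulfur.

Counted from the reactant at its lowest located minimum: electronic energies, gas phase, geometries from B3LYP-D3(BJ)/def2-SVP throughout. At B3LYP-D3(BJ)/def2-SVP this step's barrier is 24.8 kcal/mol, at ωB97M-V/def2-TZVP 29.6 kcal/mol: a move by +4.8 kcal/mol. That move has a median of +5.1 kcal/mol in its class (201 steps computed alike) and runs from +4.1 kcal/mol to +5.8 kcal/mol in eight of ten: this step lies inside that span. For a next step computed alike expect the barrier at ωB97M-V/def2-TZVP within 1.0 kcal/mol of its barrier at B3LYP-D3(BJ)/def2-SVP plus the class's median: the sum lay that near in eight of ten or more of the steps counted. Left as it stands, this step's 24.8 kcal/mol at B3LYP-D3(BJ)/def2-SVP lies 4.8 kcal/mol from its barrier at ωB97M-V/def2-TZVP; the sum with the median, 29.9 kcal/mol, is 0.3 kcal/mol off, within the allowance. The 201 steps counted include this step.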